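Eyes on the board, everyone: `[N-:6]=[N+:9]=[O:2].C/[CH:7]=[CH:8]/C1CCC1>>C[C@@H:7]1[O:2][N:9]=[N:6][C@H:8]1C1CCC1`.

Seeing only these structures, the forecaster thought that a linear three-atom unit would add across the carbon-carbon double bond in one kinetic step. As drawn, from left to right, this step is a 1,3-dipolar cycloaddition of nitrous oxide to an alkene. Partner A is `[N-:6]=[N+:9]=[O:2]`, which bears O2, N6 and N9, and partner B is `C/[CH:7]=[CH:8]/C1CCC1`, which bears C7 and C8.

Read the drawing with me before we go on. What do you see in partner A? You see a chain of three atoms, O2, N9 and N6, with N6 at the terminal position. N6 carries the formal negative charge and N9 carries the formal positive charge. What about partner B? C7 carries the methyl group, C8 carries the cyclobutyl group, and each of the two carbons bears one hydrogen. Two bonds form, O2-C7 and N6-C8, so a ring of five atoms closes: O2, N9, N6, C8 and C7. C7-C8 drops to a single bond, and O2-N9 drops to a single bond. In the product neither nitrogen carries a formal charge, and the ring of four carbons in the cyclobutyl group stands as it stood.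

Which end of the three-atom chain should make the tighter contact with its carbon? The forecaster reasoned that the nitrogen end was the softer, nucleophilic terminus and would reach in first. The oxygen end was thought to lag as the harder and more electronegative terminus. It expected the N6-C8 distance to be noticeably shorter than the O2-C7 distance at the transition state.

How hard should the climb be? The forecaster judged nitrous oxide a very stable and reluctant dipole. It reasoned that the orbitals of nitrous oxide would be poorly matched to a plain alkyl-substituted alkene. It thought the two alkyl groups would raise the donor character of the alkene only slightly. It expected a barrier above those of more reactive dipoles.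

And the look of the transition state? The forecaster argued that both forming bonds would still be far from their final ring values. It reasoned that the dipole would already be bent and the alkene partly pyramidalized. It concluded that the transition state would be central.

Now you open the calculation. What kind of path does it trace? The path has a single stage.

Start at the saddle point, with the contact between nitrogen and carbon. The optimised structure has N6-C8 measuring 2.02 Å at the transition state. The forecast of 2.10 Å for N6-C8 turned out 0.08 Å too long, which counts as a hit. Turn to the oxygen side, where the same structure has O2-C7 measuring 2.10 Å. The forecast of 2.40 Å for O2-C7 turned out 0.30 Å too long. For scale, look at N6-C8 measuring 1.48 Å at the product end of the path and O2-C7 measuring 1.45 Å.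

How far have the bonds come by then? For that question you need a yardstick: the bond orders are of Wiberg's kind, in the IAO basis and the charges are IAO charges, at B3LYP-D3(BJ)/def2-SVP. The bond order of O2-C7 at the transition state, 0.32, is smaller than that of N6-C8, 0.43. Look as well at the bonds that the reactants bring along, where the saddle point has an O2-N9 bond order of 1.38 at the transition state, a C7-C8 bond order of 1.45 and an N6-N9 bond order of 2.08. O2-C7 stands at 35% of its change in bond order, and N6-C8 stands at 44% of its change in bond order. The calculation also reports a synchronicity of 0.88 at the transition state. The two forming bonds have made 40% of their change in bond order on average at the transition state. The blind forecast that the transition state would be central does not hold: the transition state is early.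

What about the two carbons of the double bond? For C7 you can set C7 with a charge of -0.13 e at the reactant end of the path beside C7 with a charge of -0.05 e at the transition state. For its neighbour the pair is C8 with a charge of -0.15 e at the reactant end of the path and C8 with a charge of -0.12 e at the transition state.

Now to the energies. Energies are given in electronic energy at ωB97M-V/def2-TZVP//B3LYP-D3(BJ)/def2-SVP in the gas phase and a barrier is counted from the separated molecules, unless something else is named. Where does the step end, measured from its start? The calculation arrives at a reaction energy of -14.7 kcal/mol at ωB97M-V/def2-TZVP//B3LYP-D3(BJ)/def2-SVP in the gas phase, in electronic energy, between the separate, relaxed molecules of the two sides.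

What does it cost to get the two partners into shape for the saddle point? The electronic distortion energy of partner A at B3LYP-D3(BJ)/def2-SVP in the gas phase, 35.1 kcal/mol, is larger than that of partner B, 9.3 kcal/mol. The 35.1 kcal/mol of electronic energy to distort partner A, the 9.3 kcal/mol of electronic energy to distort partner B and the electronic interaction energy of -21.9 kcal/mol between them add up to the barrier of 22.5 kcal/mol in electronic energy above the separated molecules at B3LYP-D3(BJ)/def2-SVP in the gas phase.

Does a continuum around the molecules move that barrier? At B3LYP-D3(BJ)/def2-SVP, in electronic energy, the SMD (solvation model based on density) continuum model of acetonitrile in place of the gas phase lowers the barrier, counted from the separated molecules, by 1.4 kcal/mol. At B3LYP-D3(BJ)/def2-SVP, in electronic energy, the SMD (solvation model based on density) continuum model of toluene in place of the gas phase moves the barrier, counted from the separated molecules, by 0.6 kcal/mol: the two values count as about the same.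

And the height across the functionals? Keeping the structures of the saddle point and of the minima on both sides as B3LYP-D3(BJ)/def2-SVP gave them, the barrier in electronic energy above the separated molecules in the gas phase is 22.5 kcal/mol at B3LYP-D3(BJ)/def2-SVP, 20.3 kcal/mol at B3LYP-D3(BJ)/6-31G(d), 23.1 kcal/mol at PBE0-D3(BJ)/def2-SVP, 30.7 kcal/mol at ωB97X-D/def2-TZVP and 27.9 kcal/mol at ωB97M-V/def2-TZVP. The blind forecast of 29.0 kcal/mol for the barrier in electronic energy above the separated molecules at ωB97M-V/def2-TZVP//B3LYP-D3(BJ)/def2-SVP in the gas phase turned out 1.1 kcal/mol too high, which counts as a hit.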